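Note to self on this step: `CC(C)(C)C(=O)[CH:1]=[CH2:4].C[C:5](=[O:7])[O:2][OH:10]>>CC(C)(C)C(=O)[C@@H:1]1[CH2:4][O:10]1.C[C:5]([OH:7])=[O:2]`.

The forecaster reasoned from the ketone on C1: that acyl group should deplete the double bond. It reasoned that the incoming oxygen should arrive as an electrophile and that the depleted double bond should receive it reluctantly. The barrier should therefore stand noticeably above that of a simple alkyl-substituted alkene. The forecaster pictured a hydrogen shuttle from O10 to O7 inside the same transition state. H10 should still sit mostly on its original oxygen at the saddle point. O10-H10 should be stretched only slightly from a normal hydroxyl length. H10-O7 should be a moderately short contact, and it should shorten to a full bond only past the saddle point. The forecaster argued that the electron-poor double bond should delay the oxygen transfer, and that the transition state should sit roughly midway between reactants and products.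

As drawn, from left to right, this step is an epoxidation of an alkene by a peracid (the Prilezhaev reaction).

Partner A is `[CH2:4]=[CH:1]C(=O)C(C)(C)C`, which bears C1 and C4, and partner B is `C[C:5](=[O:7])[O:2][OH:10]`, which bears O2, C5, O7, H10 and O10. Reading the drawing: partner A has its double bond between C4, the methylene end, and C1, and C1 is joined to the carbonyl carbon that carries the tertiary butyl group. Partner B has H10 on O10, O10 on O2, and both O2 and O7 on C5. C4-O10, C1-O10 and H10-O7 form. O10-H10 and O10-O2 break. C4-C1 drops to a single bond, O2-C5 rises to a double bond, and C5-O7 drops to a single bond. So O10 ends up in the ring of the epoxide, and H10 ends up on O7 of the other product.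

This path goes through the transition state in which the ketone's carbonyl group is s-cis to the reacting double bond. The path runs in one stage. The saddle point has a single imaginary frequency of 459i cm-1.

Start with the hydrogen. The peracid enters the path with O10-H10 measuring 0.99 Å at the reactant end of the path. The saddle point has O10-H10 measuring 1.03 Å at the transition state. The forecast of 1.02 Å for O10-H10 proved 0.01 Å too short, which counts as a hit.

Across on O7, the optimised structure has H10-O7 measuring 1.55 Å. The forecast of 1.60 Å for H10-O7 proved 0.05 Å too long, which counts as a hit.

Now the heavy atoms around O10. The oxygen-oxygen link opens the path with O10-O2 measuring 1.43 Å at the reactant end of the path. At the saddle point the structure has O10-O2 measuring 1.85 Å at the transition state. On the alkene side, C1-O10 at the transition state, 2.09 Å, is longer than C4-O10, 1.96 Å. The ring closes on C4-O10 measuring 1.43 Å at the product end of the path and C1-O10 measuring 1.45 Å.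

How far has each bond come? Bond orders are Wiberg bond orders in the IAO basis and charges are IAO charges, at B3LYP-D3(BJ)/def2-SVP. Around O10 the saddle point shows a bond order of 0.38 for C4-O10 at the transition state, a bond order of 0.29 for C1-O10 and a bond order of 0.51 for O10-O2. On the hydrogen side come a bond order of 0.19 for H10-O7 and a bond order of 0.67 for O10-H10. C4-C1 and the two bonds at C5 show a bond order of 1.47 for C4-C1, a bond order of 1.34 for O2-C5 and a bond order of 1.55 for C5-O7.

As progress, C4-O10 has covered 41% of the way to its product bond order, and C1-O10 has covered 32% of the way to its product bond order. O10-O2 has covered 48% of the way to its product bond order. On the hydrogen, H10-O7 has covered 19% of the way to its product bond order, and O10-H10 has covered 16% of the way to its product bond order. Along the path H10-O7 and O10-H10 change together. Along the path O10-O2 changes before O10-H10. The whole set of changing bonds shows a synchronicity of 0.78 at the transition state. The several forming and breaking bonds have made 31% of their change in bond order on average at the transition state. The blind forecast that the transition state would be central does not hold: this is an early transition state.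

Last, the energy. Energies are given in electronic energy at ωB97M-V/def2-TZVP//B3LYP-D3(BJ)/def2-SVP in the gas phase and a barrier is counted from the complex of the two partners, unless something else is named. Getting each partner into its saddle-point shape has a price: the electronic distortion energy of partner B at B3LYP-D3(BJ)/def2-SVP in the gas phase, 28.7 kcal/mol, is larger than that of partner A, 1.8 kcal/mol. The 1.8 kcal/mol of electronic energy to distort partner A, the 28.7 kcal/mol of electronic energy to distort partner B and the electronic interaction energy of -17.1 kcal/mol between them add up to the barrier of 13.4 kcal/mol in electronic energy above the separated molecules at B3LYP-D3(BJ)/def2-SVP in the gas phase. The whole path has a reaction energy that comes to -52.6 kcal/mol between the minima at the two ends of the path, in electronic energy at ωB97M-V/def2-TZVP//B3LYP-D3(BJ)/def2-SVP in the gas phase. For the climb itself the calculation gives a 30.1 kcal/mol barrier above the complex of the two partners, in electronic energy at ωB97M-V/def2-TZVP//B3LYP-D3(BJ)/def2-SVP in the gas phase. The blind forecast of 22.0 kcal/mol for the barrier in electronic energy above the complex of the two partners at ωB97M-V/def2-TZVP//B3LYP-D3(BJ)/def2-SVP in the gas phase proved 8.1 kcal/mol too low.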